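The bonds that have to be broken in `C[C@@H:6]1[CH:2]=[C:9](OC(F)(F)F)[CH2:7][C:3](=O)[O:8]1>>C/[CH:6]=[CH:2]/[C:9](OC(F)(F)F)=[CH2:7].O=[C:3]=[O:8]` are C7-C3 and C6-O8. The step drawn here, read from left to right, is a retro-hetero-Diels-Alder loss of carbon dioxide from a 3,6-dihydro-2-pyranone to a diene. The reactant `C[C@@H:6]1[CH:2]=[C:9](OC(F)(F)F)[CH2:7][C:3](=O)[O:8]1` is a six-membered ring of C6, C2, C9, C7, C3 and O8. C6 is a stereocentre that bears a methyl group and a hydrogen and is bonded to the ring oxygen O8. C2 carries one hydrogen and is joined to C9 by the ring double bond, and C9 carries the trifluoromethoxy group through that group's oxygen. C7 is a methylene carbon between C9 and C3. C3 is the carbonyl carbon, bonded to O8 and to its carbonyl oxygen. With C7-C3 broken, C7-C9 rises to a double bond. With C6-O8 broken, C2-C6 rises to a double bond, and C9-C2 drops to a single bond. O8-C3 rises to a double bond. The products are the diene `[CH2:7]=[C:9](/[CH:2]=[CH:6]/C)OC(F)(F)F`, with the methyl group and C9 drawn trans across C2-C6 and a methylene end at C7, and carbon dioxide `O=[C:3]=[O:8]`, made up of C3, O8 and the former carbonyl oxygen. Every structure stays as optimised in the gas phase; a solvent model changes the energy alone; a barrier is counted from the reactant at its lowest located minimum; all barriers rest on electronic energies from B3LYP-D3(BJ)/def2-SVP. This step's barrier stands at 33.0 kcal/mol in the gas phase and at 31.4 kcal/mol in a conductor-like polarizable continuum model of toluene; that makes a shift of -1.6 kcal/mol. Looking at all 493 counted steps of this class, eight of ten shifts lie from -2.2 kcal/mol to -0.4 kcal/mol, around a median of -1.2 kcal/mol; this step, itself counted, lies within that span. Where a further step of this class comes in, take 1.2 kcal/mol off the value in the gas phase, and the result estimates that step's barrier in the conductor-like model of toluene; the margin that goes with the estimate is 1.0 kcal/mol (so far does the span reach from its median); what the margin covers is the shift's spread among the counted steps, not a model's error; at 1.0 kcal/mol the margin is over half of the median's 1.2 kcal/mol: the rule says which way the barrier shifts rather than how far. On the present step 33.0 kcal/mol less 1.2 kcal/mol comes out at 31.8 kcal/mol; the barrier computed in the conductor-like model of toluene is 31.4 kcal/mol, and that leaves 0.4 kcal/mol, inside the margin; with nothing taken off the gap would be 1.6 kcal/mol.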